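What can be read off the drawings alone? One partner is ethane, `C[CH3:10]`: C10 carries H10, further hydrogens and a methyl group, and nothing else. The other is `N[C:4](=[C:8]=[NH:7])[CH:1]=[O:5]`. Here C8 is the middle carbon of a cumulated unit, doubly bonded to N7 on one side and to C4 on the other. C4 bears an amino group and is singly bonded to C1, the carbon of an aldehyde whose oxygen is O5. The product is `[H]/[N:7]=[C:8](\[C:4](N)=[CH:1]/[OH:5])[CH2:10]C`.

Which bonds have to change? C10-C8 forms and O5-H10 forms, while C10-H10 breaks. In the drawings C1-O5 drops to a single bond, C4-C1 rises to a double bond, and C4-C8 drops to a single bond. H10, O5, C1, C4, C8 and C10 make up a six-membered ring at the transition state. N7 stands outside that ring.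

What would somebody say who had only these drawings? The forecaster reasoned that the middle carbon of the cumulated unit is a good place for a new carbon-carbon bond. It reasoned that ethane brings no activation, with a strong and unpolarised bond from carbon to hydrogen. From this mismatch the forecaster inferred that the carbon-carbon bond should develop before the hydrogen could leave for oxygen. The path was therefore expected to show two stages over a single saddle. The forecaster argued that breaking such a bond is costly and that the enol product gains little stabilisation, so the transition state should be late. The barrier was expected to be high for the same reason.

Each of these claims needs a number, and numbers need conventions. For everything below, the level is B3LYP-D3(BJ)/def2-SVP in the gas phase and the energies are given in electronic energy, unless something else is named; a barrier is counted from the complex of the two partners. As to the measures of bonding, the bond orders are of Wiberg's kind, in the IAO basis and the charges are IAO charges.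

Where do the three ring-closing contacts stand on the way up the climb? In the calculation, 25% into the stretch of the path in which the bonds change, the electronic energy at B3LYP-D3(BJ)/def2-SVP in the gas phase stands at 34.5 kcal/mol above the complex of the two partners; C10-C8 is 2.29 Å long (bond order 0.12), O5-H10 is 1.74 Å long (0.07), C10-H10 is 1.10 Å long (0.79).

What must be known next is the position of the saddle within that stretch. The answer is that the transition state lies at 49% of the stretch of the path in which the bonds change. On that position, the blind forecast that the transition state would be late does not hold: judged by how far the bond changes have come, the transition state is central.

How do the atoms stand at the top itself? There, 49% into the stretch of the path in which the bonds change, the electronic energy at B3LYP-D3(BJ)/def2-SVP in the gas phase stands at 46.5 kcal/mol above the complex of the two partners; C10-C8 is 2.10 Å long (bond order 0.39), O5-H10 is 1.36 Å long (0.32), C10-H10 is 1.30 Å long (0.48).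

Does either of the two new bonds have a lead at this place? By the computed bond orders, C10-C8 and O5-H10 are about equally far along at the transition state. Concerning the sequence along the whole path, the blind forecast that C10-C8 would change before O5-H10 along the path stays open: the calculation does not settle it. The forecast that the path would run in two stages does not hold: along the path the bonds change in one stage.

How high is the top? The path's own summit corresponds to a 46.5 kcal/mol barrier in electronic energy above the complex of the two partners at B3LYP-D3(BJ)/def2-SVP in the gas phase. A single-point energy on the same geometry yields a 49.4 kcal/mol barrier in electronic energy above the complex of the two partners at ωB97M-V/def2-TZVP//B3LYP-D3(BJ)/def2-SVP in the gas phase. For the height, the blind forecast of 47.0 kcal/mol for the barrier in electronic energy above the complex of the two partners at B3LYP-D3(BJ)/def2-SVP in the gas phase lies 0.5 kcal/mol over the calculated value and counts as a hit.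

What remains to be asked is where the atoms stand at the product end, with H10 on oxygen and the ethyl group on C8. At that end, 99% into the stretch of the path in which the bonds change, the electronic energy at B3LYP-D3(BJ)/def2-SVP in the gas phase stands at 5.2 kcal/mol above the complex of the two partners; C10-C8 is 1.73 Å long (bond order 0.91), O5-H10 is 0.97 Å long (0.80), C10-H10 is 1.89 Å long (0.04).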